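`C[C:5](=[O:3])/[C:8](Oc1ccccc1)=[C:9](/C)[CH3:6]`

A phenoxy group sits on C8, next to the carbonyl carbon C5, in the step drawn as `C[C:5](=[O:3])/[C:8](Oc1ccccc1)=[C:9](/C)[CH3:6]>>C/[C:5]([OH:3])=[C:8](\Oc1ccccc1)[C:9](C)=[CH2:6]`. As drawn, from left to right, this step is a [1,5] sigmatropic shift of hydrogen from a methyl group, cis to the carbonyl group, to the oxygen of an enone or enal, giving a dienol. The reactant, `C[C:5](=[O:3])[C:8](Oc1ccccc1)=[C:9](C)[CH3:6]`, is an enone: C5 carries O3 and a methyl group and is bonded to C8, and C8 is double-bonded to C9. C9 carries two methyl groups, and the carbon of one of them, C6, holds H6. The atoms C6, C9, C8, C5 and O3 form a chain of five atoms with C6 and O3 at its ends. The product, `[CH2:6]=[C:9](C)/[C:8](Oc1ccccc1)=[C:5](/C)[OH:3]`, is a dienol: O3 is a hydroxyl oxygen on C5, C5 is double-bonded to C8, and C9 is double-bonded to the methylene end C6. The O3-H6 bond is new on the product side, and the C6-H6 bond is gone: H6 passes from C6 to O3. C5-O3 drops to a single bond, and so does C9-C8. C8-C5 rises to a double bond, and so does C6-C9. Across the C5-C8 double bond, O3 stands cis to C9, and the phenoxy oxygen stands cis to the methyl group on C5. Both levels are run on one set of geometries, from B3LYP-D3(BJ)/def2-SVP; reaction energies are differences between the reactant and the product, each at its lowest located minimum; electronic energies in the gas phase are used throughout. From M06-2X/def2-TZVP to ωB97M-V/def2-TZVP this step's reaction energy goes from 10.7 kcal/mol to 12.4 kcal/mol: the reaction energy shifts by +1.7 kcal/mol. Among the 153 steps counted for this class, the shift has its median at +1.8 kcal/mol; +1.5 kcal/mol to +2.0 kcal/mol holds eight of ten; among those counted, this step lies inside that span. As to a further step of the class, its reaction energy at M06-2X/def2-TZVP plus 1.8 kcal/mol stands for the one at ωB97M-V/def2-TZVP; the margin is 0.3 kcal/mol, that span's farthest reach from its median; the margin tells how well the one level can stand in for the other in this class, not how accurate either is. For this step the rule yields 10.7 kcal/mol plus 1.8 kcal/mol, that is 12.5 kcal/mol; at ωB97M-V/def2-TZVP the calculation gives 12.4 kcal/mol; the difference, 0.1 kcal/mol, is inside the margin.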